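Exam question: what happens along the path of the reaction `C1CC1[N+:8](=[CH2:1])[O-:3].COC[N:6]=[CH2:9]>>COC[N:6]1[CH2:1][N:8](C2CC2)[O:3][CH2:9]1`, where does its transition state lie and how high is its barrier?

The ring of atoms in which the bonds change holds five atoms: C1, N8 and O3 from `[CH2:1]=[N+:8]([O-:3])C1CC1`, N6 and C9 from `[CH2:9]=[N:6]COC`. The step drawn here, read from left to right, is a 1,3-dipolar cycloaddition of a nitrone to an imine. In the nitrone, N8 carries the formal positive charge and the cyclopropyl group; it is joined to C1, a methylene end, by a double bond and to O3, which carries the formal negative charge, by a single bond. In the imine, N6 carries the methoxymethyl group and is joined by a double bond to C9, the other methylene end. The outer atoms of the chain C1, N8, O3 are the ones that take up the imine: C1-N6 forms and O3-C9 forms, so two bonds form and the ring closes. C1-N8 drops to a single bond, and so does N6-C9: each is drawn double on the left and single on the right. The drawn product carries no formal charge; N8 and O3 stay joined to each other, and N6 lies between C1 and C9, the two ring carbons. This transition state is endo, with the methoxymethyl group as the reference group.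

For the numbers on this path, energies are given in electronic energy at B3LYP-D3(BJ)/def2-SVP in the gas phase, unless something else is named, and a barrier is counted from the complex of the two partners. The bond orders are of Wiberg's kind, in the IAO basis.

The atoms to watch are C1 and N6 on one side, O3 and C9 on the other: 26% into the stretch of the path in which the bonds change, the electronic energy at B3LYP-D3(BJ)/def2-SVP in the gas phase stands at 7.9 kcal/mol above the complex of the two partners; C1-N6 is 2.26 Å long (bond order 0.17), O3-C9 is 2.30 Å long (0.17).

Where does the transition state lie? The transition state lies at 50% of the stretch of the path in which the bonds change. How high does it stand? The calculation gives a barrier in electronic energy above the complex of the two partners at B3LYP-D3(BJ)/def2-SVP in the gas phase that comes to 12.8 kcal/mol. Beside it stands a barrier in electronic energy above the complex of the two partners at ωB97M-V/def2-TZVP//B3LYP-D3(BJ)/def2-SVP in the gas phase that comes to 15.0 kcal/mol. How far have the two forming bonds come there? The two forming bonds have made 42% of their change in bond order at the transition state, on average: by that measure (under 40% early, over 60% late) it is central; where it lies on the way, in per cent of the stretch, is another measure. The path runs in one stage.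

Turning again to C1-N6 and O3-C9, 76% into the stretch of the path in which the bonds change, the electronic energy at B3LYP-D3(BJ)/def2-SVP in the gas phase stands at 3.3 kcal/mol above the complex of the two partners; C1-N6 is 1.56 Å long (bond order 0.86), O3-C9 is 1.91 Å long (0.59). At 76% of that stretch the path is not yet at its end: the energy there lies 16.8 kcal/mol above the minimum at the product end of the path. The step comes with a reaction energy in electronic energy between the minima at the two ends of the path at B3LYP-D3(BJ)/def2-SVP in the gas phase that comes to -13.5 kcal/mol.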